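A: On seeing `COc1ccc([C@H](C)[CH:8]=[O+:3][BH3-:6])cc1>>COc1ccc([C@H](C)[CH2:8][O:3][BH2:6])cc1`, the forecaster thought that the borane on O3 should have made C8 strongly electrophilic. It also reasoned that the negative charge on B6 should make H6 hydridic.

B: What move did it have in mind?

A: As drawn, from left to right, this step is a hydride shift from boron to carbon in the Lewis adduct of a borane and a carbonyl compound. The forecaster reasoned that H6 and C8 would already lie close together and that the charges would already be separated in the right sense. It judged that the main cost should be the geometry of the ring and the partial loss of carbonyl pi bonding.

B: And the methoxyphenyl group on the neighbouring stereocentre?

A: The forecaster judged that its effect through the saturated carbon should be small. It expected that group to raise the barrier a touch. It guessed one value for the barrier from all this.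

B: What did it expect of the transition state?

A: The forecaster reasoned that the step should run strongly downhill because a boron-oxygen single bond and a carbon-hydrogen bond would be made at the expense of a weak boron-hydrogen bond and a carbonyl pi bond. It reasoned that such a step should have its transition state shifted toward the reactant side. It expected B6-H6 to be only moderately stretched, and it expected H6-C8 to be still long. It guessed a length for each of those two bonds. The forecaster concluded that the transition state should be early.

B: Then the energies. How high is the climb?

A: Unless something else is named, an energy here is an electronic energy at ωB97M-V/def2-TZVP on geometries from B3LYP-D3(BJ)/def2-SVP in the gas phase, and a barrier is counted from the minimum at the reactant end of the path. Across the whole step the calculation has a reaction energy of -37.2 kcal/mol in electronic energy between the minima at the two ends of the path at ωB97M-V/def2-TZVP//B3LYP-D3(BJ)/def2-SVP in the gas phase. For the climb itself it gives a barrier of 13.8 kcal/mol in electronic energy above the minimum at the reactant end of the path at ωB97M-V/def2-TZVP//B3LYP-D3(BJ)/def2-SVP in the gas phase. The blind forecast of 14.0 kcal/mol for the barrier in electronic energy above the minimum at the reactant end of the path at ωB97M-V/def2-TZVP//B3LYP-D3(BJ)/def2-SVP in the gas phase lies 0.2 kcal/mol over the calculated value and counts as a hit.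

B: Where does the migrating hydrogen stand relative to the carbon?

A: The computed geometry shows H6-C8 at 1.10 Å at the product end of the path and H6-C8 at 2.08 Å at the transition state. The forecast of 1.50 Å for H6-C8 is 0.58 Å shorter than the calculated value.

B: And relative to the boron?

A: For the breaking bond the optimised structures have B6-H6 at 1.22 Å at the reactant end of the path and B6-H6 at 1.25 Å at the transition state. The forecast of 1.38 Å for B6-H6 is 0.13 Å longer than the calculated value.

B: What does the bonding look like there?

A: Bond orders are Wiberg bond orders in the IAO basis and charges are IAO charges, at B3LYP-D3(BJ)/def2-SVP. The computed structure carries an H6-C8 bond order of 0.06 at the transition state and a B6-H6 bond order of 0.87. The two bonds around the oxygen show a C8-O3 bond order of 1.50 and a B6-O3 bond order of 0.56. H6-C8 has made 4% of its change in bond order, and B6-H6 has made 10% of its change in bond order. On average the two forming and breaking bonds stand at 7% of their change in bond order, with a synchronicity of 0.62 at the transition state.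

B: And the look of the transition state?

A: The blind forecast that the transition state would be early holds: this is an early transition state.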